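`C[O:6][C@@:3](C)(O)/[C:4](N)=[N:1]/O`

What has to be made and broken at C3, C4, N1 and O6 in `C[O:6][C@@:3](C)(O)/[C:4](N)=[N:1]/O>>C[O:6][C@@:4]1(N)[N:1](O)[C@:3]1(C)O`, and what does the barrier of that step come to?

A carbon-nitrogen bond forms, a carbon-oxygen bond forms, a carbon-oxygen bond breaks and a carbon-nitrogen double bond becomes a single bond: this step and the other members of its class, steps that start from one molecule, taken from a public data set and computed anew, share this pattern of bonds. For the class it counts which bonds change and which of them share an atom, nothing else in the molecule; no member has more than 9 non-hydrogen atoms.

Two bonds have to be made, C3-N1 and C4-O6, one has to be broken, C3-O6, and C4-N1 drops to a single bond. The reactant holds no ring. It is a chain in which C3 is joined to C4 and has three further neighbours: a methyl group, a hydroxyl group and the methoxy group, whose oxygen is O6. C3 is drawn with a defined configuration. C4 carries an amino group and is double-bonded to N1, and N1 carries a hydroxyl group. The methoxy group leaves C3 for C4, with O6 as the atom that changes partner, and N1 takes its place on C3. At the saddle point the reacting atoms C3, O6, C4 and N1 form a ring of four atoms. What is new in the product is a three-membered ring of C3, C4 and N1, closed by the new C3-N1 bond. In that ring C4 bears the methoxy group and the amino group, C3 bears the methyl group and the hydroxyl group, and N1 bears its hydroxyl group.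

Barriers from the minimum at the reactant end of the path, in electronic energy, in the gas phase, on geometries optimised at B3LYP-D3(BJ)/def2-SVP. This step's barrier reads 53.2 kcal/mol at B3LYP-D3(BJ)/def2-SVP and 59.2 kcal/mol at ωB97M-V/def2-TZVP, a move by +6.0 kcal/mol. Among the 74 steps of its class computed alike the median move is +0.9 kcal/mol; between -3.3 kcal/mol and +3.1 kcal/mol lie eight of ten: this step lies over the upper end of that span. The class's median move, +0.9 kcal/mol, is smaller than the allowance, so it is the allowance that counts; the barrier at ωB97M-V/def2-TZVP of a next step computed alike is estimated by its barrier at B3LYP-D3(BJ)/def2-SVP with the class's median added, give or take 4.2 kcal/mol: eight of ten or more of the counted steps lay inside. Taken as it is, this step's barrier at B3LYP-D3(BJ)/def2-SVP misses the one at ωB97M-V/def2-TZVP by 6.0 kcal/mol; with the median added it reads 54.1 kcal/mol and misses by 5.1 kcal/mol: outside the allowance. This step is itself among the 74 steps counted.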